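Put this reaction on the board and read it with me: `COC[C:4](=[C:5]=[O:7])[C:6](C)=[O:1].C[C:3](C(F)(F)F)=[O:2]>>COC[C:4]1=[C:6](C)[O:1][C@@:3](C)(C(F)(F)F)[O:2][C:5]1=[O:7]`. What would catch your eye if all you had were these structures? The forecaster judged the central ketene carbon C5 to be strongly electrophilic.

Let us name what you are looking at. As drawn, from left to right, this step is a [4+2] cycloaddition of an alpha-oxoketene with a carbonyl compound to a 1,3-dioxin-4-one. Partner A is `COC[C:4](=[C:5]=[O:7])[C:6](C)=[O:1]`, which bears O1, C4, C5, C6 and O7, and partner B is `C[C:3](=[O:2])C(F)(F)F`, which bears O2 and C3. Follow the atoms with me. In partner A, O1 is the carbonyl oxygen on C6, C4 carries the methoxymethyl group, and C5 is the ketene carbon that bears O7. In partner B, O2 is the carbonyl oxygen on C3, and C3 also carries a methyl group and a trifluoromethyl group. Two bonds form: O1-C3 and C5-O2. Along the way O1-C6, C4-C5 and C3-O2 each drop to a single bond, and C6-C4 rises to a double bond. The product carries a six-membered ring.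

Now think along with the forecaster. Which of the two new bonds should get going sooner? The forecaster expected the donation of an O2 lone pair into C5 to be the first interaction to develop. It reasoned that C5-O2 should be considerably more advanced at the transition state than O1-C3. The forecaster argued that O1-C3 would need the weaker acyl oxygen to attack a ketone carbon. The forecaster thought the trifluoromethyl group would make C3 a better acceptor for O1, but it thought the same group would lower the donor ability of O2. So it expected a concerted but asynchronous transition state, with C5-O2 well on the way to a single bond and O1-C3 clearly longer. The forecaster concluded that the transition state would sit centrally between reactants and product, since one bond would be fairly advanced while the other would still be forming.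

And how high should the climb be? The forecaster judged ketones to be poorer partners here than aldehydes. It reasoned that bringing two molecules together would add an entropic cost to the electronic barrier, and it guessed a free-energy barrier above the separated reactants on that reckoning.

Now leave the structures and turn to the calculation. What does the saddle point look like? The optimised structure has a single imaginary frequency of 169i cm-1. Measure the bond that joins the two partners at C3, and you find O1-C3 at 2.10 Å at the transition state. The forecast of 2.05 Å for O1-C3 is 0.05 Å shorter than the calculated value and counts as a hit. Move across the ring to the ketene carbon, and the geometry has C5-O2 at 2.09 Å. The forecast of 1.78 Å for C5-O2 is 0.31 Å shorter than the calculated value. For scale, look at where the path ends: there the product holds O1-C3 at 1.42 Å at the product end of the path and C5-O2 at 1.38 Å.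

How far have the bonds come at the saddle point? To answer that you need a definition: by bond order is meant the Wiberg bond order in the IAO basis, by charge the IAO charge, at B3LYP-D3(BJ)/def2-SVP. The two new bonds stand with O1-C3 with a bond order of 0.20 at the transition state and C5-O2 with a bond order of 0.20. Among the bonds of partner A's framework you read C6-C4 with a bond order of 1.17, O1-C6 with a bond order of 1.62 and C4-C5 with a bond order of 1.44. In partner B the calculation has C3-O2 with a bond order of 1.65, and partner A also has C5-O7 with a bond order of 2.05. O1-C3 has made 21% of its change in bond order, and C5-O2 has made 20% of its change in bond order. The blind forecast that the transition state would be central does not hold: the saddle point is early. O1-C3 and C5-O2 are about equally far along at the transition state. The forecast that C5-O2 would be considerably more advanced than O1-C3 does not hold.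

Now we come to the energies, and you need their convention: energies are given in free energy (harmonic, 1 atm) at PBE0-D3(BJ)/def2-TZVP//B3LYP-D3(BJ)/def2-SVP in the gas phase, unless something else is named, and a barrier is counted from the separated molecules. What does it cost to bring the partners into the shape they have at the saddle point? The electronic distortion energy of partner B at B3LYP-D3(BJ)/def2-SVP in the gas phase, 4.3 kcal/mol, is smaller than that of partner A, 12.4 kcal/mol. Opposite that cost stands an electronic interaction energy of -17.4 kcal/mol between the two distorted partners at the transition state at B3LYP-D3(BJ)/def2-SVP in the gas phase. And the frontier orbitals? The gap from the HOMO of partner A to the LUMO of partner B at B3LYP-D3(BJ)/def2-SVP, 5.3 eV, is smaller than the gap from the HOMO of partner B to the LUMO of partner A at B3LYP-D3(BJ)/def2-SVP, 6.3 eV.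

Where does the whole step end up? For the two sides the calculation has a reaction energy in free energy (harmonic, 1 atm) between the separate, relaxed molecules of the two sides at PBE0-D3(BJ)/def2-TZVP//B3LYP-D3(BJ)/def2-SVP in the gas phase that comes to -12.0 kcal/mol. So how high is the climb? The calculation gives a 20.6 kcal/mol barrier in free energy (harmonic, 1 atm) above the separated molecules at PBE0-D3(BJ)/def2-TZVP//B3LYP-D3(BJ)/def2-SVP in the gas phase. The blind forecast of 22.0 kcal/mol for the barrier in free energy (harmonic, 1 atm) above the separated molecules at PBE0-D3(BJ)/def2-TZVP//B3LYP-D3(BJ)/def2-SVP in the gas phase lies 1.4 kcal/mol over the calculated value and counts as a hit.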